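Start with what sits on the atoms at the two ends of this chain, and read it off the drawing: `O=[C:4]=[CH:9]/[CH:5]=[C:7](/c1ccc(C(F)(F)F)cc1)[CH:2]=[CH2:3]>>O=[C:4]1[CH2:3][CH:2]=[C:7](c2ccc(C(F)(F)F)cc2)[CH:5]=[CH:9]1`.

As drawn, from left to right, this step is a six-electron ring closure of a dienylketene to a cyclohexa-2,4-dienone.

What do you find at C4? It is the central carbon of the ketene, with a double bond to oxygen on one side, a double bond to C9 on the other, and no hydrogen. Its neighbour C9 bears one hydrogen and is joined to C5. And at the other end of the chain? C3 is a terminal methylene, joined by a double bond to C2, which bears one hydrogen. C2 is attached to C7, and C7 carries the chain's one substituent, a phenyl ring with a trifluoromethyl group para to the point of attachment. C7 is joined by a double bond to C5, which bears one hydrogen.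

Which bond is new? One bond forms, C4-C3, between the ketene carbon and the methylene end. What becomes of the others? C4-C9 drops to a single bond, C5-C7 drops to a single bond, and C2-C3 drops to a single bond. C9-C5 rises to a double bond, and C7-C2 rises to a double bond. What do you get? A six-membered carbon ring, in which C4 is now a ketone carbon and C3 a ring methylene.

Barriers from the minimum at the reactant end of the path, in electronic energy, in the gas phase, on geometries optimised at B3LYP-D3(BJ)/def2-SVP.

The barrier of this step: 6.9 kcal/mol at B3LYP-D3(BJ)/def2-SVP; 7.8 kcal/mol at B3LYP-D3(BJ)/def2-TZVP; the move, +0.9 kcal/mol.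

For that change the class's median is +1.0 kcal/mol over 62 steps computed alike; eight of ten lie between +0.8 kcal/mol and +1.2 kcal/mol; this step lies inside that span.

Add the class's median to a barrier at B3LYP-D3(BJ)/def2-SVP: in eight of ten or more of these steps the sum lay within 0.2 kcal/mol of the barrier at B3LYP-D3(BJ)/def2-TZVP; on a next step of the class allow for as much.

This step's own barriers, 6.9 kcal/mol at B3LYP-D3(BJ)/def2-SVP and 7.8 kcal/mol at B3LYP-D3(BJ)/def2-TZVP, differ by 0.9 kcal/mol; with the median added the sum reads 7.9 kcal/mol and misses by 0.1 kcal/mol: within the allowance.

This step belongs to the 62 steps counted.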